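Question: what happens to the azido group in `c1ccc(-c2ccc[c:9]([N:2]=[N+:5]=[N-:8])[n:1]2)cc1>>c1ccc(-c2ccc[c:9]3[n:2][n:5][n:8][n:1]23)cc1`, and how high is the barrier of that step? The azido group stands on C9, a carbon of the pyridine ring. Its chain runs from N2, bonded to C9, through N5 to N8 at the free end. As drawn, N5 bears a formal positive charge and N8 a formal negative charge. Next to C9 in the ring stands N1, the ring nitrogen, which has no substituent in the reactant. The carbon on the other side of N1 bears the phenyl group, so N1 has C9 on one side and the phenyl-bearing carbon on the other. The ring has three further carbons, each with a hydrogen.

Now compare the two sides of the arrow. Reactant and product have the same atoms, so this is an isomerisation inside one molecule, and no second partner comes in. One bond forms, N1-N8, and none breaks. That bond joins the free end of the chain to the ring nitrogen, so C9, N2, N5, N8 and N1 make a closed loop. The product thus has a five-membered ring of four nitrogens and one carbon, fused to the six-membered ring along the bond between C9 and N1. The formal charges of the azido group are gone in the product as drawn. N1, bonded to two ring carbons in the reactant, is bonded to N8 as well in the product, and both rings share it. The bonds C9-N2 and N5-N8 remain in place as bonds of the new ring, and their orders change in the course of the step. The phenyl group stays on its carbon, and its own ring has no bond that changes. What remains is the height of the barrier for this closure.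

Each number in a solvent rests on single points at the gas-phase geometries, in electronic energy at B3LYP-D3(BJ)/def2-SVP, and is set against the gas phase; the barrier is counted from the minimum at the reactant end of the path; up to 0.5 kcal/mol counts as about the same. The calculation finds a barrier of 20.6 kcal/mol in the gas phase. The conductor-like model lowers the barrier by 1.3 kcal/mol in acetonitrile and lowers it by 0.7 kcal/mol in toluene. SMD lowers the barrier by 2.0 kcal/mol in acetonitrile and lowers it by 1.2 kcal/mol in toluene. For acetonitrile SMD leaves the barrier 0.7 kcal/mol below the conductor-like model's, the larger of the two gaps between the models. Charges are IAO charges. The labelled atoms are the ring nitrogen N1, the ring carbon C9 that bears the azido group, and the three azide nitrogens N2, N5 and N8; at them N1-N8 forms, and the bond orders of C9-N2 and N5-N8 change. Signs aside, the labelled atoms bear 0.37 e less charge at the transition state than at the reactant end of the path. In every 100 of the 7,221 steps computed alike whose labelled atoms bear over 0.10 e less charge, signs aside, at the transition state, acetonitrile in the conductor-like model lowers the barrier in 31, raises it in 32 and leaves it about the same in 37: this step belongs to the 31 with the lower barrier; in SMD acetonitrile lowers this step's barrier.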